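`Cl[C:5]([CH:3]=[CH2:8])=[CH2:4].CNC(=O)[CH:2]=[CH2:7]`

Six carbon atoms make up the ring in which the bonds change: C8, C3, C5 and C4 of the diene `C=CC(=C)Cl`, and C2 and C7 of the acrylamide `C=CC(=O)NC`. In labelled form the step is `Cl[C:5]([CH:3]=[CH2:8])=[CH2:4].CNC(=O)[CH:2]=[CH2:7]>>CNC(=O)[C@H:2]1[CH2:8][CH:3]=[C:5](Cl)[CH2:4][CH2:7]1`. Two bonds form, C8-C2 and C4-C7, and they close the cyclohexene ring of `CNC(=O)[C@H:2]1[CH2:8][CH:3]=[C:5](Cl)[CH2:4][CH2:7]1`. C8-C3 drops to a single bond, C5-C4 drops to a single bond, and C2-C7 drops to a single bond. C3-C5 rises to a double bond. The chlorine stays on C5 and the amide group stays on C2. At the transition state the diene is s-cis and the approach is exo. How high does this saddle point lie, and how does the answer depend on the kind of energy in which it is quoted? A convention is needed at this point: unless something else is named, an energy here is an electronic energy at ωB97M-V/def2-TZVP on geometries from B3LYP-D3(BJ)/def2-SVP in the gas phase, and a barrier is counted from the separated molecules. For the bare potential surface the calculation finds a 16.6 kcal/mol barrier in electronic energy above the separated molecules at ωB97M-V/def2-TZVP//B3LYP-D3(BJ)/def2-SVP in the gas phase. The next kind of energy includes the vibrational ground level, and going from electronic energy to electronic energy with zero-point energy at B3LYP-D3(BJ)/def2-SVP in the gas phase raises the barrier, counted from the separated molecules, by 1.8 kcal/mol. The corresponding height is an 18.4 kcal/mol barrier in electronic energy with zero-point energy above the separated molecules at ωB97M-V/def2-TZVP//B3LYP-D3(BJ)/def2-SVP in the gas phase. With thermal terms included, the same saddle point shows a 17.7 kcal/mol barrier in enthalpy above the separated molecules at ωB97M-V/def2-TZVP//B3LYP-D3(BJ)/def2-SVP in the gas phase. The free energy of activation is the difference in Gibbs energy between the transition state and the chosen starting point, and it is the quantity that enters the rate expression of transition state theory. For this step, going from electronic energy to free energy (harmonic, 1 atm) at B3LYP-D3(BJ)/def2-SVP in the gas phase raises the barrier, counted from the separated molecules, by 14.7 kcal/mol. The computed result is a 31.3 kcal/mol barrier in free energy (harmonic, 1 atm) above the separated molecules at ωB97M-V/def2-TZVP//B3LYP-D3(BJ)/def2-SVP in the gas phase. The standard state is a further choice, and the other one yields a 29.4 kcal/mol barrier in free energy (harmonic, 1 M) above the separated molecules at ωB97M-V/def2-TZVP//B3LYP-D3(BJ)/def2-SVP in the gas phase. What does the treatment of the low modes do to the number? In that treatment, going from electronic energy to free energy (low modes after Grimme, 1 atm) at B3LYP-D3(BJ)/def2-SVP in the gas phase raises the barrier, counted from the separated molecules, by 15.4 kcal/mol. At the one molar standard state the optimised structures give a 30.2 kcal/mol barrier in free energy (low modes after Grimme, 1 M) above the separated molecules at ωB97M-V/def2-TZVP//B3LYP-D3(BJ)/def2-SVP in the gas phase. At the pressure standard state the same saddle point has a 32.1 kcal/mol barrier in free energy (low modes after Grimme, 1 atm) above the separated molecules at ωB97M-V/def2-TZVP//B3LYP-D3(BJ)/def2-SVP in the gas phase.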